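Bonds to track in `C[C:3](CCC#N)([CH3:4])[N+:5](C)(C)[O-:1]>>C[C:3](CCC#N)=[CH2:4].C[N:5](C)[OH:1]`: H4-O1 forms, H4-C4 breaks and C3-N5 breaks. As drawn, from left to right, this step is a Cope elimination. Reading the drawing: N5 carries the positive formal charge and O1 the negative one, and these two atoms are bonded to each other. N5 also holds two methyl groups and is bonded to C3. C3 holds a methyl group, the chain that ends in the cyano group, and the methyl group that contains C4. So H4 has to pass from C4 to O1 within one molecule, and the molecule falls apart into the alkene `[CH2:4]=[C:3](C)CCC#N` and `CN(C)O`. C4-C3 rises to a double bond in the drawn product. The cyano chain takes no part in any of the bonds named here.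

The saddle point and the minima on both sides were optimised at B3LYP-D3(BJ)/def2-SVP, and every other level below is a single point on those structures. Open questions for later me: how high is the barrier at each level, and which sign does the reaction energy carry at each?

Unless something else is named, an energy here is an electronic energy at B3LYP-D3(BJ)/def2-SVP in the gas phase and a barrier is counted from the reactant at its lowest located minimum. For the reference, the calculation finds a barrier of 18.0 kcal/mol at B3LYP-D3(BJ)/def2-SVP in the gas phase, in electronic energy, above the reactant at its lowest located minimum. The step comes with a 5.6 kcal/mol reaction energy at B3LYP-D3(BJ)/def2-SVP in the gas phase, in electronic energy, between the separate, relaxed molecules of the two sides.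

Now the single points, one functional after another, starting with the same basis set. Here I get a barrier of 16.2 kcal/mol at B3LYP/def2-SVP//B3LYP-D3(BJ)/def2-SVP in the gas phase, in electronic energy, above the reactant at its lowest located minimum. Which sign does the reaction energy carry now? The step has a -4.2 kcal/mol reaction energy at B3LYP/def2-SVP//B3LYP-D3(BJ)/def2-SVP in the gas phase, in electronic energy, between the separate, relaxed molecules of the two sides. With B3LYP-D3(BJ)/def2-SVP as the reference, B3LYP/def2-SVP//B3LYP-D3(BJ)/def2-SVP gives a barrier, counted from the reactant at its lowest located minimum, that is 1.8 kcal/mol lower, in electronic energy in the gas phase.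

What does the barrier come to with a different functional on that basis set? The answer is a barrier of 20.0 kcal/mol at PBE0-D3(BJ)/def2-SVP//B3LYP-D3(BJ)/def2-SVP in the gas phase, in electronic energy, above the reactant at its lowest located minimum, alongside a 9.3 kcal/mol reaction energy at PBE0-D3(BJ)/def2-SVP//B3LYP-D3(BJ)/def2-SVP in the gas phase, in electronic energy, between the separate, relaxed molecules of the two sides. With B3LYP-D3(BJ)/def2-SVP as the reference, PBE0-D3(BJ)/def2-SVP//B3LYP-D3(BJ)/def2-SVP gives a barrier, counted from the reactant at its lowest located minimum, that is 2.0 kcal/mol higher, in electronic energy in the gas phase.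

Then the basis set changes and the functional stays. This single point yields a barrier of 21.6 kcal/mol at PBE0-D3(BJ)/def2-TZVP//B3LYP-D3(BJ)/def2-SVP in the gas phase, in electronic energy, above the reactant at its lowest located minimum, with a 6.2 kcal/mol reaction energy at PBE0-D3(BJ)/def2-TZVP//B3LYP-D3(BJ)/def2-SVP in the gas phase, in electronic energy, between the separate, relaxed molecules of the two sides. With B3LYP-D3(BJ)/def2-SVP as the reference, PBE0-D3(BJ)/def2-TZVP//B3LYP-D3(BJ)/def2-SVP gives a barrier, counted from the reactant at its lowest located minimum, that is 3.6 kcal/mol higher, in electronic energy in the gas phase.

Two levels remain, each with its own functional and its own basis set. One of them brings a barrier of 29.4 kcal/mol at M06-2X/6-31G(d)//B3LYP-D3(BJ)/def2-SVP in the gas phase, in electronic energy, above the reactant at its lowest located minimum, and the step there has an 11.1 kcal/mol reaction energy at M06-2X/6-31G(d)//B3LYP-D3(BJ)/def2-SVP in the gas phase, in electronic energy, between the separate, relaxed molecules of the two sides. With B3LYP-D3(BJ)/def2-SVP as the reference, M06-2X/6-31G(d)//B3LYP-D3(BJ)/def2-SVP gives a barrier, counted from the reactant at its lowest located minimum, that is 11.4 kcal/mol higher, in electronic energy in the gas phase. The other brings a barrier of 25.6 kcal/mol at ωB97X-D/6-311+G(d,p)//B3LYP-D3(BJ)/def2-SVP in the gas phase, in electronic energy, above the reactant at its lowest located minimum, paired with a 5.7 kcal/mol reaction energy at ωB97X-D/6-311+G(d,p)//B3LYP-D3(BJ)/def2-SVP in the gas phase, in electronic energy, between the separate, relaxed molecules of the two sides. With B3LYP-D3(BJ)/def2-SVP as the reference, ωB97X-D/6-311+G(d,p)//B3LYP-D3(BJ)/def2-SVP gives a barrier, counted from the reactant at its lowest located minimum, that is 7.6 kcal/mol higher, in electronic energy in the gas phase.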